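`C[C:3]1=[C:5](C2OCCO2)[CH2:8][S:2](=O)(=O)[CH2:4]1`

Two bonds have to break: C8-S2 and C4-S2. I commit to that before anything else. The starting molecule is `C[C:3]1=[C:5](C2OCCO2)[CH2:8][S:2](=O)(=O)[CH2:4]1`, a five-membered ring that holds S2, the two methylene carbons C4 and C8, and the double bond between C3 and C5. C3 carries a methyl group. C5 carries the dioxolane ring. S2 carries two oxygen atoms and sits between C4 and C8.

What is left when S2 departs? The carbon chain C4, C3, C5, C8 stays in one molecule, `C[C:3]([C:5](C1OCCO1)=[CH2:8])=[CH2:4]`, and S2 leaves with its two oxygen atoms as `O=S=O`. Now the bookkeeping inside the chain. C3-C4 rises to a double bond. C8-C5 rises to a double bond. C5-C3 drops to a single bond. The methyl group and the dioxolane ring keep their places on C3 and C5. One molecule becomes two, and the ring is gone.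

That settles the structures. The energy is open. How high is the saddle point above the ring compound? How does the number differ from one level to the next when the structures are kept as they were optimised? I need a convention before any number: what follows is electronic energy at B3LYP-D3(BJ)/def2-SVP in the gas phase wherever nothing else is named, with each barrier counted from the reactant at its lowest located minimum.

At the geometry's own level I get a barrier of 19.2 kcal/mol in electronic energy above the reactant at its lowest located minimum at B3LYP-D3(BJ)/def2-SVP in the gas phase. The two sides are linked by a reaction energy of 10.2 kcal/mol in electronic energy between the separate, relaxed molecules of the two sides at B3LYP-D3(BJ)/def2-SVP in the gas phase.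

Now the single points, one level at a time. I stay with the same basis set to begin with. That gives a barrier of 27.0 kcal/mol in electronic energy above the reactant at its lowest located minimum at PBE0-D3(BJ)/def2-SVP//B3LYP-D3(BJ)/def2-SVP in the gas phase. Against the geometry's own level, in electronic energy in the gas phase, the change from B3LYP-D3(BJ)/def2-SVP to PBE0-D3(BJ)/def2-SVP//B3LYP-D3(BJ)/def2-SVP raises the barrier, counted from the reactant at its lowest located minimum, by 7.8 kcal/mol. For the two sides this level has a reaction energy of 22.0 kcal/mol in electronic energy between the separate, relaxed molecules of the two sides at PBE0-D3(BJ)/def2-SVP//B3LYP-D3(BJ)/def2-SVP in the gas phase.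

Next level. Here the calculation finds a barrier of 28.4 kcal/mol in electronic energy above the reactant at its lowest located minimum at M06-2X/6-311+G(d,p)//B3LYP-D3(BJ)/def2-SVP in the gas phase. As for the shift, in electronic energy in the gas phase, the change from B3LYP-D3(BJ)/def2-SVP to M06-2X/6-311+G(d,p)//B3LYP-D3(BJ)/def2-SVP raises the barrier, counted from the reactant at its lowest located minimum, by 9.1 kcal/mol. The two sides come with a reaction energy of 15.4 kcal/mol in electronic energy between the separate, relaxed molecules of the two sides at M06-2X/6-311+G(d,p)//B3LYP-D3(BJ)/def2-SVP in the gas phase.

One level remains. Its result is a barrier of 35.4 kcal/mol in electronic energy above the reactant at its lowest located minimum at ωB97M-V/def2-TZVP//B3LYP-D3(BJ)/def2-SVP in the gas phase. The two sides stand at a reaction energy of 20.2 kcal/mol in electronic energy between the separate, relaxed molecules of the two sides at ωB97M-V/def2-TZVP//B3LYP-D3(BJ)/def2-SVP in the gas phase. And the shift: in electronic energy in the gas phase, the change from B3LYP-D3(BJ)/def2-SVP to ωB97M-V/def2-TZVP//B3LYP-D3(BJ)/def2-SVP raises the barrier, counted from the reactant at its lowest located minimum, by 16.1 kcal/mol.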